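What happens in this step, and how far does its barrier depend on the calculation behind it?

Begin with the structures as drawn, and with what sits at each reacting atom: `C/[N:8]=[C:7](\C)[O:9][C:1](=O)c1ccc(Cl)cc1>>C[N:8]([C:7](C)=[O:9])[C:1](=O)c1ccc(Cl)cc1`. As drawn, from left to right, this step is a Mumm rearrangement.

The reactant is an open chain with a benzene ring at one end. N8 carries a methyl group and is joined to C7 by a double bond. C7 carries a second methyl group and is joined to O9 by a single bond. O9 links C7 to C1, and C1 is a carbonyl carbon. Besides O9, C1 bears a doubly bonded oxygen and a phenyl ring, and that ring has a chlorine para to C1. The reacting atoms therefore form a chain of four, N8, C7, O9 and C1, with N8 and C1 at its two ends. At the start, these two ends share no bond.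

Reactant and product are isomers, and four bonds change within this chain. N8-C1 forms, joining the two ends of the chain. O9-C1 breaks, which detaches C1 from the oxygen that linked it to C7. C7-O9 rises to a double bond, and C7-N8 drops to a single bond. The two methyl groups, the doubly bonded oxygen on C1 and the chlorinated ring all keep the atoms they are attached to.

The product is an imide. N8 now bears three carbons: its methyl group, C7 and C1. O9 is now the carbonyl oxygen of C7, an acetyl carbon.

On geometries from B3LYP-D3(BJ)/def2-SVP throughout: electronic energies in the gas phase, with barriers from the reactant at its lowest located minimum.

24.9 kcal/mol at M06-2X/def2-TZVP, 22.1 kcal/mol at ωB97M-V/def2-TZVP: this step's barrier moves by -2.8 kcal/mol between the two.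

That move has a median of -2.5 kcal/mol in its class (96 steps computed alike) and runs from -2.9 kcal/mol to -2.1 kcal/mol in eight of ten: this step lies inside that span.

For a next step of this class computed alike: add the class's median to the barrier at M06-2X/def2-TZVP and allow for 0.4 kcal/mol: in eight of ten or more of these steps the sum lay that near the barrier at ωB97M-V/def2-TZVP.

For this step too the sum came within the allowance: 22.4 kcal/mol, 0.3 kcal/mol from its barrier at ωB97M-V/def2-TZVP; taken as it is, the barrier at M06-2X/def2-TZVP misses that at ωB97M-V/def2-TZVP by 2.8 kcal/mol; this step is itself among the 96 steps counted.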